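How high is the barrier of the step `C[S:8]Cc1ccccc1F.[CH3:3][Br:9]>>C[S@@+:8](Cc1ccccc1F)[CH3:3].[Br-:9]`, and what exactly does that number stand for?

On the left, the sulfur S8 carries two groups: a methyl group and a benzyl group. One methylene carbon lies between S8 and the ring, and the ring has a fluorine at the ortho position. The carbon C3 is a methyl carbon with three hydrogens, and its fourth neighbour is Br9. Reading the two sides against each other, S8-C3 forms and C3-Br9 breaks. On the right, S8 bears three carbon groups and a formal positive charge, and Br9 stands alone with a formal negative charge. Two neutral molecules give a pair of ions.

As drawn, from left to right, this step is a bimolecular alkylation of a sulfide by an alkyl halide to a sulfonium salt.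

The forecaster reasoned that sulfur would be a soft, polarizable nucleophile and would pair well with a methyl electrophile. The forecaster expected the ortho fluorine to raise the barrier only slightly. The forecaster judged that the separation of charge would be strongly uphill in the gas phase. It reasoned that the polar continuum would stabilize the cation and especially the small bromide. The forecaster assumed that bromide would be a good leaving group and that the charge of the sulfonium would spread over sulfur and three carbons. From these structures one would expect a product pair lying below the separated reactants.

From here on, what follows is electronic energy at ωB97M-V/def2-TZVP on geometries from B3LYP-D3(BJ)/ma-def2-SVP (with p functions on hydrogen) in a conductor-like polarizable continuum model of acetonitrile wherever nothing else is named, with each barrier counted from the separated molecules; the geometries were optimised in that medium too.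

The answer starts from the bare electronic energy. The computed saddle point has a barrier in electronic energy above the separated molecules at ωB97M-V/def2-TZVP//B3LYP-D3(BJ)/ma-def2-SVP (with p functions on hydrogen) in a conductor-like polarizable continuum model of acetonitrile that comes to 17.2 kcal/mol.

The blind forecast of 23.0 kcal/mol for the barrier in electronic energy above the separated molecules at ωB97M-V/def2-TZVP//B3LYP-D3(BJ)/ma-def2-SVP (with p functions on hydrogen) in a conductor-like polarizable continuum model of acetonitrile came out 5.8 kcal/mol too high.

Zero-point energy is the first term to enter. It leaves a barrier in electronic energy with zero-point energy above the separated molecules at ωB97M-V/def2-TZVP//B3LYP-D3(BJ)/ma-def2-SVP (with p functions on hydrogen) in a conductor-like polarizable continuum model of acetonitrile that comes to 17.7 kcal/mol.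

The enthalpy of activation is the difference in enthalpy between the saddle point and the separated molecules, which is the heat content that has to be supplied to reach the saddle point at constant pressure. The calculation then arrives at a barrier in enthalpy above the separated molecules at ωB97M-V/def2-TZVP//B3LYP-D3(BJ)/ma-def2-SVP (with p functions on hydrogen) in a conductor-like polarizable continuum model of acetonitrile that comes to 17.8 kcal/mol.

Free energy is the next kind to consider. In its harmonic form it brings a barrier in free energy (harmonic, 1 atm) above the separated molecules at ωB97M-V/def2-TZVP//B3LYP-D3(BJ)/ma-def2-SVP (with p functions on hydrogen) in a conductor-like polarizable continuum model of acetonitrile that comes to 27.2 kcal/mol. Going from electronic energy to free energy (harmonic, 1 atm) at B3LYP-D3(BJ)/ma-def2-SVP (with p functions on hydrogen) in a conductor-like polarizable continuum model of acetonitrile raises the barrier, counted from the separated molecules, by 10.0 kcal/mol. The treatment of low modes after Grimme yields a barrier in free energy (low modes after Grimme, 1 atm) above the separated molecules at ωB97M-V/def2-TZVP//B3LYP-D3(BJ)/ma-def2-SVP (with p functions on hydrogen) in a conductor-like polarizable continuum model of acetonitrile that comes to 28.5 kcal/mol. A change of standard state yields a barrier in free energy (harmonic, 1 M) above the separated molecules at ωB97M-V/def2-TZVP//B3LYP-D3(BJ)/ma-def2-SVP (with p functions on hydrogen) in a conductor-like polarizable continuum model of acetonitrile that comes to 25.3 kcal/mol. With the low modes and the standard state both changed, the saddle point stands at a barrier in free energy (low modes after Grimme, 1 M) above the separated molecules at ωB97M-V/def2-TZVP//B3LYP-D3(BJ)/ma-def2-SVP (with p functions on hydrogen) in a conductor-like polarizable continuum model of acetonitrile that comes to 26.6 kcal/mol.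

So much for the kinds of energy; the method comes next, on unchanged geometries. With the saddle point and the minima on both sides kept as optimised at B3LYP-D3(BJ)/ma-def2-SVP (with p functions on hydrogen), the barrier in electronic energy above the separated molecules in a conductor-like polarizable continuum model of acetonitrile comes to 11.0 kcal/mol at B3LYP-D3(BJ)/ma-def2-SVP (with p functions on hydrogen), 10.9 kcal/mol at B3LYP-D3(BJ)/def2-TZVP, 17.4 kcal/mol at ωB97X-D/def2-TZVP and 17.2 kcal/mol at ωB97M-V/def2-TZVP.

The medium comes last, and the structures stay the same here too. Going from the gas phase to a conductor-like polarizable continuum model of acetonitrile at B3LYP-D3(BJ)/ma-def2-SVP (with p functions on hydrogen), both on the geometries optimised in a conductor-like polarizable continuum model of acetonitrile, in electronic energy, lowers the barrier, counted from the separated molecules, by 8.8 kcal/mol. Going from the gas phase to a conductor-like polarizable continuum model of dichloromethane at B3LYP-D3(BJ)/ma-def2-SVP (with p functions on hydrogen), both on the geometries optimised in a conductor-like polarizable continuum model of acetonitrile, in electronic energy, lowers the barrier, counted from the separated molecules, by 7.8 kcal/mol. Going from the gas phase to a conductor-like polarizable continuum model of water at B3LYP-D3(BJ)/ma-def2-SVP (with p functions on hydrogen), both on the geometries optimised in a conductor-like polarizable continuum model of acetonitrile, in electronic energy, lowers the barrier, counted from the separated molecules, by 9.0 kcal/mol.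

That leaves the place where the step leads. The path ends with a reaction energy in electronic energy between the minima at the two ends of the path at ωB97M-V/def2-TZVP//B3LYP-D3(BJ)/ma-def2-SVP (with p functions on hydrogen) in a conductor-like polarizable continuum model of acetonitrile that comes to -8.4 kcal/mol. Its end points also show a reaction energy in electronic energy between the minima at the two ends of the path at B3LYP-D3(BJ)/ma-def2-SVP (with p functions on hydrogen) in a conductor-like polarizable continuum model of acetonitrile that comes to -9.0 kcal/mol. The two sides have a reaction energy in electronic energy between the separate, relaxed molecules of the two sides at ωB97M-V/def2-TZVP//B3LYP-D3(BJ)/ma-def2-SVP (with p functions on hydrogen) in a conductor-like polarizable continuum model of acetonitrile that comes to -7.1 kcal/mol.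

The blind forecast of -5.0 kcal/mol for the reaction energy in electronic energy between the separate, relaxed molecules of the two sides at ωB97M-V/def2-TZVP//B3LYP-D3(BJ)/ma-def2-SVP (with p functions on hydrogen) in a conductor-like polarizable continuum model of acetonitrile came out 2.1 kcal/mol too high.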